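What is the barrier of this step in two kinds of calculation, where does it stand in its class, and what is to be allowed for on a next step of that class?

In the step `C[O:6][C:9]1(O)C[O:3][CH2:4]1>>C[O:6][CH2:4][C@:9]1(O)C[O:3]1`, C9 of the reactant bears a methoxy group through O6 and a hydroxyl group, and C4 is a methylene end bonded to O3. Sorted by what happens to the bonds, this step stands with steps that start from one molecule, from two public data sets, recomputed alike, in which likewise two carbon-oxygen bonds form and two carbon-oxygen bonds break. Of a structure only the changing bonds, and which of them have an atom in common, decide on membership; 9 non-hydrogen atoms is the largest member's size.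

The reactant is a neutral four-membered ring made of C9, C4, O3 and a methylene carbon that carries no label. O3 is the ring oxygen, with C4 and the unlabelled methylene carbon as its neighbours, and C9 has no bond to it in the reactant. The methoxy group changes its carbon: C9-O6 breaks and C4-O6 forms, which takes O6 with its methyl group from C9 to C4. O3 changes its carbon as well: C4-O3 breaks and C9-O3 forms. At the saddle point the reacting atoms C9, O3, C4 and O6 form a ring of four atoms. The new ring of the product is three-membered, made of C9, O3 and the unlabelled methylene carbon, and C9 now bears O3, the hydroxyl group and a side chain in which C4 carries the methoxy group.

Gas phase, electronic energies, barriers from the minimum at the reactant end of the path; the geometries come from B3LYP-D3(BJ)/def2-SVP. The barrier of this step: 79.4 kcal/mol at B3LYP-D3(BJ)/def2-SVP; 84.0 kcal/mol at ωB97M-V/def2-TZVP; the move, +4.6 kcal/mol. The 127 steps of its class computed alike show +3.4 kcal/mol in the median for that change, eight of ten between +0.9 kcal/mol and +5.3 kcal/mol: this step lies inside that span. The rule to carry over to a next step of this class computed alike: barrier at B3LYP-D3(BJ)/def2-SVP plus the class's median gives the barrier at ωB97M-V/def2-TZVP, within 2.5 kcal/mol for eight of ten or more of the steps counted. Left as it stands, this step's 79.4 kcal/mol at B3LYP-D3(BJ)/def2-SVP lies 4.6 kcal/mol from its barrier at ωB97M-V/def2-TZVP; the sum with the median, 82.8 kcal/mol, is 1.2 kcal/mol off, within the allowance. This step is itself among the 127 steps counted.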